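Start with the bonds to be made and broken, labelled on the drawing: `O=[C:8]=[CH:4]Cl.C1C[CH:3]=[CH:5]O1>>O=[C:8]1[C@H:4](Cl)[C@H:3]2CCO[C@@H:5]12`. The step drawn here, read from left to right, is a [2+2] cycloaddition of a ketene with an alkene to a cyclobutanone. C4-C3 forms as a new bond, and C8-C5 forms as a new bond. C4-C8 drops to a single bond, and C5-C3 drops to a single bond. On the left stands chloroketene, a chain of oxygen, C8 and C4, with C8 double-bonded on both sides. C4 carries one chlorine and one hydrogen. Its partner is dihydrofuran, a five-membered ring with one oxygen in it. The double bond of that ring joins C5 and C3. C5 is bonded to the ring oxygen, and C3 to a ring methylene group. On the right stands one bicyclic molecule, a four-membered ketone ring fused to a five-membered ring with one oxygen. The two rings share C5-C3. The ketone carbon C8 is bonded to C4 and C5. The product drawing gives C4, C3 and C5 each a stereo mark. All energies are electronic energies in the gas phase; reaction energies are differences between the separate, relaxed molecules of the two sides; the geometries come from B3LYP-D3(BJ)/def2-SVP and stay the same at both levels. The reaction energy of this step is -28.3 kcal/mol at M06-2X/def2-TZVP, -31.0 kcal/mol at ωB97M-V/def2-TZVP; that is a shift of -2.7 kcal/mol. For this class (85 counted steps), the shift has its median at -2.9 kcal/mol; -3.6 kcal/mol to -2.5 kcal/mol holds eight of ten; this step, one of those counted, lies inside that span. For a further step in this class, its reaction energy at M06-2X/def2-TZVP less 2.9 kcal/mol stands for the one at ωB97M-V/def2-TZVP, allowing 0.7 kcal/mol, that span's farthest reach from its median; it is the shift's spread that the margin measures: how near either level comes to the true value is another matter. For this step the rule yields -28.3 kcal/mol less 2.9 kcal/mol, that is -31.2 kcal/mol; the calculation at ωB97M-V/def2-TZVP has -31.0 kcal/mol; 0.2 kcal/mol apart, inside the margin.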